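`C=C(F)/[CH:4]=[CH:5]\[CH:7]=[CH:3]/[CH2:1]CC`

How high is the barrier of this step, when one saddle point can be quoted as several numbers?

Start with the groups on the reacting atoms. C1 bears an ethyl group and the hydrogen H1. C4, at the far end of the chain, bears a vinyl group that carries fluorine on the carbon joined to C4. The step as drawn is `C=C(F)/[CH:4]=[CH:5]\[CH:7]=[CH:3]/[CH2:1]CC>>C=C(F)[CH2:4]/[CH:5]=[CH:7]\[CH:3]=[CH:1]\CC`.

As drawn, from left to right, this step is a [1,5]-sigmatropic hydrogen shift.

Read the bonds off the two sides. H1-C1 breaks and H1-C4 forms. C1-C3 and C7-C5 rise to double bonds, while C3-C7 and C5-C4 drop to single bonds.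

The forecaster reasoned that the ethyl group should weaken the breaking bond and lower the barrier. It reasoned that the reactant's conjugation should be partly lost at the saddle point, which would offset that effect. It concluded that the barrier should lie somewhat below that of the unsubstituted case. The forecaster reasoned that the product would trade a conjugated triene for a conjugated diene plus an isolated fluoroalkene. It mistook the product's diene for a more substituted one, though the diene unit is disubstituted in reactant and product alike, and judged that this supposed gain would repay less than that loss, so that the step should end slightly uphill.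

Now for the height, and first the convention: unless something else is named, an energy here is an electronic energy at ωB97M-V/def2-TZVP on geometries from B3LYP-D3(BJ)/def2-SVP in the gas phase, and a barrier is counted from the reactant at its lowest located minimum. In the calculation, the step has a barrier of 39.1 kcal/mol in electronic energy above the reactant at its lowest located minimum at ωB97M-V/def2-TZVP//B3LYP-D3(BJ)/def2-SVP in the gas phase. As for the climb, the blind forecast of 33.0 kcal/mol for the barrier in electronic energy above the reactant at its lowest located minimum at ωB97M-V/def2-TZVP//B3LYP-D3(BJ)/def2-SVP in the gas phase came out 6.1 kcal/mol too low.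

Now change the kind of energy and keep everything else. Zero-point energy gives a barrier of 35.3 kcal/mol in electronic energy with zero-point energy above the reactant at its lowest located minimum at ωB97M-V/def2-TZVP//B3LYP-D3(BJ)/def2-SVP in the gas phase. Next comes a barrier of 34.9 kcal/mol in enthalpy above the reactant at its lowest located minimum at ωB97M-V/def2-TZVP//B3LYP-D3(BJ)/def2-SVP in the gas phase. The free energy then yields a barrier of 36.5 kcal/mol in free energy (harmonic, 1 atm) above the reactant at its lowest located minimum at ωB97M-V/def2-TZVP//B3LYP-D3(BJ)/def2-SVP in the gas phase.

The standard state of a free energy for dissolved molecules fixes the concentration at which each species is counted, a molar reference that replaces a gas pressure. With that reference, the step shows a barrier of 36.1 kcal/mol in free energy (low modes after Grimme, 1 M) above the reactant at its lowest located minimum at ωB97M-V/def2-TZVP//B3LYP-D3(BJ)/def2-SVP in the gas phase.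

Next, hold the geometries and vary the method: with the saddle point and the minima on both sides kept as optimised at B3LYP-D3(BJ)/def2-SVP, the barrier in electronic energy above the reactant at its lowest located minimum in the gas phase comes to 38.2 kcal/mol at B3LYP-D3(BJ)/def2-SVP, 39.6 kcal/mol at B3LYP-D3(BJ)/6-31G(d), 38.8 kcal/mol at B3LYP-D3(BJ)/def2-TZVP, 39.3 kcal/mol at M06-2X/6-311+G(d,p) and 39.1 kcal/mol at ωB97M-V/def2-TZVP.

Solvent comes last. Going from the gas phase to a conductor-like polarizable continuum model of acetonitrile at B3LYP-D3(BJ)/def2-SVP, in electronic energy, moves the barrier, counted from the reactant at its lowest located minimum, by 0.4 kcal/mol, which counts as about the same.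

That leaves where the step leads. The path ends with a reaction energy in electronic energy between the minima at the two ends of the path at ωB97M-V/def2-TZVP//B3LYP-D3(BJ)/def2-SVP in the gas phase that comes to -2.4 kcal/mol. The relaxed molecules show a reaction energy in electronic energy between the separate, relaxed molecules of the two sides at ωB97M-V/def2-TZVP//B3LYP-D3(BJ)/def2-SVP in the gas phase that comes to -0.3 kcal/mol. The blind forecast of 3.0 kcal/mol for the reaction energy in electronic energy between the separate, relaxed molecules of the two sides at ωB97M-V/def2-TZVP//B3LYP-D3(BJ)/def2-SVP in the gas phase came out 3.3 kcal/mol too high.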